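In `O=c1o[cH:5][cH:8][cH:7][cH:1]1` the ring oxygen sits on C5 and the carbonyl carbon sits next to C1, with C8 and C7 linking these two ring carbons. In `CS[CH:9]=[CH2:2]` the sulfur with its methyl group sits on C9, and C2 is a plain methylene end. The step as drawn is `O=c1o[cH:5][cH:8][cH:7][cH:1]1.CS[CH:9]=[CH2:2]>>CS[C@H:9]1[C@@H:1]2C(=O)O[C@@H:5]([CH:8]=[CH:7]2)[CH2:2]1`.

The step drawn here, read from left to right, is a Diels-Alder reaction of a 2-pyrone with an alkene.

C1-C9 and C5-C2 are the new bonds. C9-C2, C1-C7 and C5-C8 drop to single bonds and C7-C8 rises to a double bond. The ring oxygen and the carbonyl carbon end up as a lactone bridge across the new bicyclic skeleton.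

The forecaster reasoned that the ring would act as an electron-poor diene and the sulfur-bearing alkene as an electron-rich partner. It expected this pairing to give a barrier below that of a purely hydrocarbon counterpart. It also reasoned that the ring would have to pucker and give up its delocalization, and that this would keep the barrier from being very low. For the reaction energy, the forecaster reasoned that two sigma bonds replacing two pi bonds would release a good deal of energy. It thought that the lost cyclic conjugation and the bridged lactone would trim that gain.

How high is the saddle point? Unless something else is named, barriers are counted from the separated molecules and given in electronic energy, in the gas phase, at ωB97M-V/def2-TZVP//B3LYP-D3(BJ)/def2-SVP. The climb from the two molecules comes out as a barrier of 18.4 kcal/mol in electronic energy above the separated molecules at ωB97M-V/def2-TZVP//B3LYP-D3(BJ)/def2-SVP in the gas phase. The blind forecast of 24.0 kcal/mol for the barrier in electronic energy above the separated molecules at ωB97M-V/def2-TZVP//B3LYP-D3(BJ)/def2-SVP in the gas phase proved 5.6 kcal/mol too high.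

Zero-point energy is the vibrational energy that a molecule keeps even at absolute zero. The saddle point then shows a barrier of 20.0 kcal/mol in electronic energy with zero-point energy above the separated molecules at ωB97M-V/def2-TZVP//B3LYP-D3(BJ)/def2-SVP in the gas phase. Enthalpy is the next kind of energy, and there the calculation has a barrier of 19.2 kcal/mol in enthalpy above the separated molecules at ωB97M-V/def2-TZVP//B3LYP-D3(BJ)/def2-SVP in the gas phase. At B3LYP-D3(BJ)/def2-SVP in the gas phase, enthalpy in place of electronic energy moves the barrier, counted from the separated molecules, by 0.8 kcal/mol: the two values count as about the same.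

Free energy comes next, and its harmonic form yields a barrier of 33.3 kcal/mol in free energy (harmonic, 1 atm) above the separated molecules at ωB97M-V/def2-TZVP//B3LYP-D3(BJ)/def2-SVP in the gas phase. At B3LYP-D3(BJ)/def2-SVP in the gas phase, free energy (harmonic, 1 atm) in place of electronic energy raises the barrier, counted from the separated molecules, by 14.9 kcal/mol. The treatment of low modes yields a barrier of 33.6 kcal/mol in free energy (low modes after Grimme, 1 atm) above the separated molecules at ωB97M-V/def2-TZVP//B3LYP-D3(BJ)/def2-SVP in the gas phase. The other standard state brings a barrier of 31.4 kcal/mol in free energy (harmonic, 1 M) above the separated molecules at ωB97M-V/def2-TZVP//B3LYP-D3(BJ)/def2-SVP in the gas phase. With both changes in place the saddle point stands at a barrier of 31.7 kcal/mol in free energy (low modes after Grimme, 1 M) above the separated molecules at ωB97M-V/def2-TZVP//B3LYP-D3(BJ)/def2-SVP in the gas phase.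

Where does the step lead? The path ends with a -25.4 kcal/mol reaction energy in electronic energy between the minima at the two ends of the path at ωB97M-V/def2-TZVP//B3LYP-D3(BJ)/def2-SVP in the gas phase. Beside it stands a -18.8 kcal/mol reaction energy in electronic energy between the minima at the two ends of the path at B3LYP-D3(BJ)/def2-SVP in the gas phase. Last comes a -30.6 kcal/mol reaction energy in electronic energy between the separate, relaxed molecules of the two sides at ωB97M-V/def2-TZVP//B3LYP-D3(BJ)/def2-SVP in the gas phase. The blind forecast of -22.0 kcal/mol for the reaction energy in electronic energy between the separate, relaxed molecules of the two sides at ωB97M-V/def2-TZVP//B3LYP-D3(BJ)/def2-SVP in the gas phase proved 8.6 kcal/mol too high.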